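The methoxy member: `CC(C)O[C:3](=[O:7])[CH:10]=[C:1]=[O:9].CO[C:8]#[CH:2]>>CO[c:8]1[o:7][c:3](OC(C)C)[cH:10][c:1](=[O:9])[cH:2]1`. The methyl member: `CC(C)O[C:3](=[O:7])[CH:10]=[C:1]=[O:9].C[C:8]#[CH:2]>>CC(C)O[c:3]1[o:7][c:8](C)[cH:2][c:1](=[O:9])[cH:10]1`. The two reactions shown share their class: either one, taken from left to right as drawn, is a [4+2] cycloaddition of an alpha-oxoketene with an alkyne to a 4H-pyran-4-one.

The single change between the two reactions is the group on C8 of the alkyne: a methoxy group in the methoxy member, a methyl group in the methyl member. The left-hand side of each member holds two separate molecules, the alkyne and the isopropyl ester `CC(C)O[C:3](=[O:7])[CH:10]=[C:1]=[O:9]`. In the ester, a chain runs from O7 through C3 and C10 to C1 and O9, and C3 carries the isopropoxy group. In the alkyne, C8 is triple-bonded to C2, and C2 carries a hydrogen. The right-hand side of each member is one molecule built on a six-membered ring of one oxygen and five carbons. Two new bonds stand in it, O7-C8 and C1-C2, and they close the ring O7, C3, C10, C1, C2, C8. No bond of the left-hand side is gone outright. C3-C10 rises to a double bond, O7-C3 drops to a single bond, C10-C1 drops to a single bond, and C8-C2 drops from a triple to a double bond. On the left-hand side the changed group sits directly on C8, an atom whose bonds change. On the right-hand side it sits on the same atom, now a ring atom bonded to O7 and C2.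

Neither the kind of energy nor the medium changes: each number is an electronic reaction energy in the gas phase; the four numbers rest on the structures optimised at B3LYP-D3(BJ)/def2-SVP; right-hand side less left-hand side, taken between the separate, relaxed molecules of the two sides: that is either member's reaction energy; two reaction energies within 1.0 kcal/mol of each other are too close to call; otherwise the more negative one is named as the lower. At M06-2X/def2-TZVP, -55.3 kcal/mol is computed as the reaction energy of the methoxy member, -44.1 kcal/mol as that of the methyl member: the methoxy member is lower in reaction energy by 11.2 kcal/mol. At ωB97M-V/def2-TZVP the methoxy member shows a reaction energy of -55.7 kcal/mol, the methyl member one of -44.2 kcal/mol: the methoxy member is lower in reaction energy by 11.5 kcal/mol. On paper, the methyl member's reaction forwards and the methoxy member's backwards add up to an exchange, whose energy is the methyl member's reaction energy less the methoxy member's. On going from M06-2X/def2-TZVP to ωB97M-V/def2-TZVP the reaction energy of the methoxy member shifts by -0.4 kcal/mol, the one of the methyl member by -0.1 kcal/mol; the difference was +11.2 kcal/mol and becomes +11.5 kcal/mol: a change of 0.3 kcal/mol. For this class the count runs over 333 pairs, which draw on 229 reactions: this change of level shifts a reaction energy by 0.5 kcal/mol and the difference within a pair by 0.3 kcal/mol, median sizes; in eight pairs out of ten the difference changes by at most 0.6 kcal/mol; of 214 pairs with a lower member at M06-2X/def2-TZVP, that member is still the lower at ωB97M-V/def2-TZVP in 202, the other one in none, and the call is too close in 12; this pair was itself counted. Given a further pair from this class, the difference at M06-2X/def2-TZVP serves as the estimate at ωB97M-V/def2-TZVP, to within 0.6 kcal/mol eight times out of ten; in 202 of the 214 ranked pairs the lower member stays the same; for a single reaction energy the median shift is 0.5 kcal/mol, above the difference's 0.3 kcal/mol yet under two times that; the counts compare one setting with the other and give no verdict on either level. This pair: a change of 0.3 kcal/mol in the difference, within the 0.6 kcal/mol that covers eight pairs in ten; the ranking is the same both times: the methoxy member lies lower at M06-2X/def2-TZVP and at ωB97M-V/def2-TZVP.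

How often such an estimate holds was counted on some computed cases of the class; for further cases it may hold less often.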